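At the reactant end of the path no bond has started to change. Two molecules stand on the drawing: the aryl azide `FC(F)(F)c1ccc([N:7]=[N+:9]=[N-:1])cc1` and the alkyne `CO[C:4]#[C:5]C`. The product they give is `CO[c:4]1[n:7](-c2ccc(C(F)(F)F)cc2)[n:9][n:1][c:5]1C`. The step drawn here, read from left to right, is a 1,3-dipolar cycloaddition of an azide to an alkyne.

Take the azide. Its three nitrogens run in a chain. N7 carries the aryl ring, N9 sits in the middle and is drawn with the formal plus charge, and N1 is the terminal nitrogen, drawn with the formal minus charge and carrying no group. The aryl ring holds a trifluoromethyl group para to N7.

Now the alkyne. C4 and C5 are joined by the triple bond, and neither carries a hydrogen. C4 holds a methoxy group through its oxygen, and C5 holds a methyl group. The two ends of the triple bond are different, so which nitrogen goes to which carbon is a real question when you look at the drawing.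

The product answers it. N7 bonds to C4 and N1 bonds to C5, so the aryl-bearing nitrogen ends up beside the methoxy-bearing carbon, and the methyl-bearing carbon ends up beside the bare N1. Those are the two new bonds, N7-C4 and N1-C5, and both form in this one step. Nothing is lost on the way: every atom of the two partners is still there in the product, with no by-product to deal with.

Three existing bonds stay in place and change character. N7-N9 and N9-N1, drawn double in the azide, and C4-C5, drawn triple in the alkyne, all end as bonds of the new ring. That ring is five-membered, with three nitrogens in a row and two carbons. N7 carries the aryl ring, C4 the methoxy group and C5 the methyl group, while N9 and N1 carry nothing.

At the saddle point the reacting atoms N7, N9, N1, C5 and C4 form a ring of five atoms. The methoxy group, the methyl group and the aryl ring keep their bonds to C4, C5 and N7 from one end of the path to the other.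

Counted from the complex of the two partners, the energies are electronic, at B3LYP-D3(BJ)/def2-SVP in the gas phase; how far a bond has come is measured by the share made of its change in Wiberg bond order from end to end of the path. This step's barrier is 20.7 kcal/mol and its reaction energy -66.7 kcal/mol. The saddle point has N7-C4 at 2.21 Å (bond order 0.24) and N1-C5 at 2.21 Å (bond order 0.27). 20%: so far, on the mean, the two forming bonds have come at the saddle point; over 145 steps of the class, computed alike, the median is 22%, and the middle eight tenths run from 21% to 24%: this step lies at the lower edge of that span, within a point of its end. Halved at the median of their reaction energies, -66.6 kcal/mol, these steps show a median of 21% at the saddle points of the more downhill half and of 22% in the other half: within a point of each other: in this class the two halves do not part; this step is of the more downhill half. Beside two other classes computed alike, from the most downhill on, each with its median reaction energy and the median of how far the bonds have come at its saddle points: this step's own class, 145 steps: -66.6 kcal/mol, 22%; 299 steps of the kind a 1,3-dipolar cycloaddition of a sulfine (a thiocarbonyl oxide) to an alkene: -30.6 kcal/mol, 37%; 34 steps of the kind a Nazarov cyclisation: -2.8 kcal/mol, 45%. On a next step of this step's class allow for 2 points to either side of the class's median: eight of ten or more of its steps lie within that. At the more reliable ωB97M-V/def2-TZVP the median reaction energy for the 1,3-dipolar cycloaddition of a sulfine to an alkene would be about -27 kcal/mol in place of -30.6 kcal/mol.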